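`Fc1ccc2c(c1)c([CH:1]=[O:4])cn2Cc1ccc(Cl)cc1.[FeH2:6]<-1<-2(<-[P:5](C)(C)CC[NH:7]1CC[P]2(C)C)<-[C-]#[O+]`

Our organic partner is a fluorinated indole aldehyde: a para-chlorobenzyl group sits on the ring nitrogen, and the aldehyde carbon C1 is bonded to the ring carbon next to the fused benzene ring, with O4 as its carbonyl oxygen, and the iron partner is drawn beside it: `Fc1ccc2c(c1)c([CH:1]=[O:4])cn2Cc1ccc(Cl)cc1.[FeH2:6]<-1<-2(<-[P:5](C)(C)CC[NH:7]1CC[P]2(C)C)<-[C-]#[O+]>>[FeH+:6]<-1<-2(<-[C-]#[O+])<-[NH:7](CC[P:5]2(C)C)CC[P]1(C)C.Fc1ccc2c(c1)c([CH2:1][O-:4])cn2Cc1ccc(Cl)cc1`. C1 also carries one hydrogen of its own. At the start the two drawn molecules form a single complex. OrbMol v2 (a neural network potential) gave energies and coordinates.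

Now the iron partner. In the starting complex Fe6 carries carbon monoxide and an amine pincer with two dimethylphosphino arms. Each arm runs from the amine nitrogen N7 through an ethylene bridge to a phosphorus atom, P5 being one of them. H6a and H6b both sit on Fe6, and H7 sits on N7. An arrow in the drawing is a bond whose two electrons come from the ligand. In kind, the step is a hydride transfer from iron to a carbonyl carbon, which gives an ion pair. As the drawing has it, C1-H6b forms while Fe6-H6b breaks.

The drawing leaves several questions open. How far has H6b travelled between Fe6 and C1 at the top of the climb? Does H7 leave N7, and does it reach O4? Does H6b let go of Fe6 completely? And what does the whole step cost?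

Take the migrating hydrogen first. C1-H6b is 1.62 Å at the saddle, and Fe6-H6b is 1.63 Å in the transition structure. The amine hydrogen comes next. O4···H7 comes to 1.82 Å at the saddle, and at the transition state N7-H7 reads 1.03 Å. O4-C1 is 1.25 Å in the transition structure. Around the iron, Fe6-N7 stands at 2.07 Å in the transition state, and Fe6-P5 is 2.18 Å at the saddle. At the transition state Fe6-H6a comes to 1.55 Å. Bond lengths at the start and the end are left out, as too few were checked.

The drawn end puts H6b on C1, a negative charge on O4 and a positive charge on Fe6, which keeps H6a, carbon monoxide and the pincer. H7 stays on N7, and at the end it holds O4 in an ion pair, and its own move was not followed. Though it is not drawn, at the end H6b is still held by Fe6 as well.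

Now the energies. OrbMol v2 aims to copy ωB97M-V/def2-TZVPD; a small network trained at that level on similar steps corrected its electronic energies. All three points were computed with paired spins, as a singlet. Barriers count from the starting form, in gas-phase electronic energy. Getting from the complex to the top takes a climb of 5.1 kcal/mol to the saddle point. One arrangement and conformer of the partners was followed, and a lower one may exist. The step ends 1.6 kcal/mol above its start, which leaves 3.5 kcal/mol for the reverse step. Zero-point energy is missing from the electronic energies, and a hydrogen moves in this step. The earlier and later steps of the cycle were left out.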